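Notes to self on this step, structures first. As drawn: `OC[C@@H]1[C@H]([C@H](O)CO1)[OH:2].C[C:9]([n+:7]1cn(C)cc1)=O.C([O-:8])(C(C)C)=O>>C1[C@H]([C@@H]([C@H](O1)CO)[O:2][C:9](C)=O)O.CC(C)C([OH:8])=O.c1[n:7]cn(c1)C`

The substrate is a five-membered ring with one ring oxygen, two ring hydroxyls and a hydroxymethyl group. O2 is the oxygen of one ring hydroxyl, and H2 is its hydrogen. The acetyl methylimidazolium carries the positive charge, with the acetyl carbon C9 bonded to the ring nitrogen N7. The isobutyrate carries the negative charge on its carboxylate, and O8 is the labelled oxygen there. On the right, O2 bears the acetyl group as an ester, the former H2 sits on O8 in the neutral acid, and the methylimidazole stands apart as a neutral molecule. So O2-C9 forms and H2-O8 forms, while C9-N7 breaks and O2-H2 breaks.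

The change drawn is an acyl transfer from an acyl imidazolium ion to an alcohol, with a carboxylate taking the proton.

The forecaster saw the drawings, the changing bonds, the method and what was asked, and no number. The forecaster reasoned that the acetyl methylimidazolium was a very strong electrophile with an excellent neutral leaving group. It expected the hydroxyl next to the carboxylate to be much more nucleophilic than a lone alcohol. Charge neutralisation should favour the products, which would keep the barrier down. Some cost should remain, since the ion pair would need orienting and the carbonyl would have to pyramidalise.

For H2, the forecaster argued that the carboxylate in the gas phase would be much more basic than the alcohol was acidic once O2 began bonding to the cationic carbon. H2 should lie mainly on O8 at the saddle, slightly stretched from a normal hydroxyl bond because O2 would be sharing it. The forecaster thought that C9-N7 was inherently weak and long in the acyl imidazolium. It expected that bond to stretch noticeably as C9 became tetrahedral, with the leaving group not fully departed at the highest point.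

Energies and structures stem from the neural network potential OrbMol v2. The potential was trained to match ωB97M-V/def2-TZVPD. A small network taught on like steps at the potential's target DFT level adjusted the electronic energies and left the geometries unchanged. For the energies, the measure is gas-phase electronic energy, from the starting minimum; in that minimum the molecules lie together as one complex.

The calculation finds a 6.4 kcal/mol barrier. The blind forecast of 9.0 kcal/mol for the barrier lies 2.6 kcal/mol over the calculated value. For the step as a whole there is a reaction energy that comes to -21.0 kcal/mol between the path's two minima, where the products stay together as one complex. Just one starting arrangement and conformer of the partners was followed.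

Now the geometry, beginning around O2. The optimised structures have O2-C9 of length 1.92 Å at the saddle point and O2-C9 at 1.36 Å at the product end of the path. The proton on that oxygen shows O2-H2 of length 1.01 Å at the reactant end of the path and O2-H2 at 1.12 Å at the saddle. One convention for what comes next: GFN2-xTB yielded the Wiberg bond orders. The two bonds at O2 carry a bond order of 0.35 for O2-C9 at the saddle and a bond order of 0.52 for O2-H2.

Over on the carboxylate, the computed structure has a bond order of 0.31 for H2-O8. In distance, the same contact comes to H2-O8 at 0.98 Å at the product end and H2-O8 at 1.31 Å at the saddle point. The guess of 1.12 Å for H2-O8 is 0.19 Å shorter than the calculated value.

That leaves the leaving group, where the calculation puts a bond order of 0.85 for C9-N7. Its length appears as C9-N7 at 1.46 Å at the reactant end and C9-N7 at 1.50 Å in the transition structure. The forecast of 1.70 Å for C9-N7 is 0.20 Å longer than the calculated value. Zero-point energy is missing from the electronic energies, and a hydrogen moves in this step. Not drawn is a hydrogen bond at all three points, from a hydroxyl hydrogen that stays on its atom to a carbonyl oxygen. At the end of this path the imidazole has left the carbon; a shallow tetrahedral adduct on the way is not ruled out at the reference level.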